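As drawn, the step is `COC(=O)C[C@]1(C)CC/[C:2](=[O+:9]/[O-:5])[CH2:4]C1>>COC(=O)C[C@]1(C)CC[C:2]([O:9][OH:5])=[CH:4]C1`. C2 is a member of a six-membered ring and carries a chain of two oxygens: O9, with the formal positive charge, is bonded to C2, and O5, with the formal negative charge, is bonded to O9. C4 is the ring carbon next to C2, and H4 is one of its two hydrogens. The methyl ester side chain and a methyl group both stand on the ring carbon opposite C2, and neither is attached to a reacting atom.

As drawn, from left to right, this step is a 1,4-shift of a hydrogen from the syn alkyl group of a carbonyl oxide to its end oxygen.

What must change between the two ends? H4-C4 breaks and H4-O5 forms. C4-C2 rises to a double bond, and C2-O9 drops to a single bond. The two oxygens stay bonded to each other.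

Before trusting any barrier for this step, a sceptic has to ask where its structures came from. The saddle point and the minima on both sides were optimised at B3LYP-D3(BJ)/def2-SVP, and each other level is a single point on those structures. Two things remain open. How much does the barrier depend on the level chosen? And how high is it at each level? The setting, unless another is named: electronic energy, B3LYP-D3(BJ)/def2-SVP, the gas phase, with a barrier measured from the minimum at the reactant end of the path.

The dependence comes first, one level at a time. Take the first of the other levels: from B3LYP-D3(BJ)/def2-SVP to B3LYP/6-31G(d)//B3LYP-D3(BJ)/def2-SVP the barrier, counted from the minimum at the reactant end of the path, rises by 2.6 kcal/mol; both barriers are in electronic energy in the gas phase. Then, with the structures left untouched, from B3LYP-D3(BJ)/def2-SVP to B3LYP-D3(BJ)/def2-TZVP//B3LYP-D3(BJ)/def2-SVP the barrier, counted from the minimum at the reactant end of the path, rises by 1.7 kcal/mol; both barriers are in electronic energy in the gas phase. Now a second family of levels: from B3LYP-D3(BJ)/def2-SVP to M06-2X/6-311+G(d,p)//B3LYP-D3(BJ)/def2-SVP the barrier, counted from the minimum at the reactant end of the path, rises by 1.2 kcal/mol; both barriers are in electronic energy in the gas phase. Within that family, from B3LYP-D3(BJ)/def2-SVP to M06-2X/def2-TZVP//B3LYP-D3(BJ)/def2-SVP the barrier, counted from the minimum at the reactant end of the path, moves by 0.7 kcal/mol: the two values count as about the same; both barriers are in electronic energy in the gas phase. One family remains, and here from B3LYP-D3(BJ)/def2-SVP to PBE0-D3(BJ)/def2-TZVP//B3LYP-D3(BJ)/def2-SVP the barrier, counted from the minimum at the reactant end of the path, moves by 0.7 kcal/mol: the two values count as about the same; both barriers are in electronic energy in the gas phase.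

A shift gives a difference and leaves the height open. How high is the barrier itself? Level after level on the same structures (the saddle point and the minima on both sides, from B3LYP-D3(BJ)/def2-SVP), the barrier in electronic energy above the minimum at the reactant end of the path in the gas phase reads 14.8 kcal/mol at B3LYP-D3(BJ)/def2-SVP, 17.4 kcal/mol at B3LYP/6-31G(d), 16.5 kcal/mol at B3LYP-D3(BJ)/def2-TZVP, 16.0 kcal/mol at M06-2X/6-311+G(d,p), 15.5 kcal/mol at M06-2X/def2-TZVP and 14.1 kcal/mol at PBE0-D3(BJ)/def2-TZVP.

One question is still unanswered: what separates the two minima, the carbonyl oxide at one end and the product at the other, and what does each level make of that gap? Start with a reaction energy that comes to -18.8 kcal/mol in electronic energy between the minima at the two ends of the path at B3LYP-D3(BJ)/def2-SVP in the gas phase. Next comes a reaction energy that comes to -15.5 kcal/mol in electronic energy between the minima at the two ends of the path at B3LYP/6-31G(d)//B3LYP-D3(BJ)/def2-SVP in the gas phase. Then the step shows a reaction energy that comes to -17.7 kcal/mol in electronic energy between the minima at the two ends of the path at B3LYP-D3(BJ)/def2-TZVP//B3LYP-D3(BJ)/def2-SVP in the gas phase. In the second family there is a reaction energy that comes to -23.1 kcal/mol in electronic energy between the minima at the two ends of the path at M06-2X/6-311+G(d,p)//B3LYP-D3(BJ)/def2-SVP in the gas phase. Beside it stands a reaction energy that comes to -22.9 kcal/mol in electronic energy between the minima at the two ends of the path at M06-2X/def2-TZVP//B3LYP-D3(BJ)/def2-SVP in the gas phase. The remaining family brings a reaction energy that comes to -18.3 kcal/mol in electronic energy between the minima at the two ends of the path at PBE0-D3(BJ)/def2-TZVP//B3LYP-D3(BJ)/def2-SVP in the gas phase.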